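`C[SiH2:8][CH2:9]/[CH:7]=[CH:4]/c1ccc(F)cc1>>C[SiH2:8][C@H:4](c1ccc(F)cc1)[CH:7]=[CH2:9]`

`COC/[CH:4]=[CH:7]/[CH2:9][SiH2:8]C>>COC[C@H:4]([CH:7]=[CH2:9])[SiH2:8]C`

The two reactions shown share their class: either one, taken from left to right as drawn, is a 1,3-silyl shift of an allylsilane.

The 4-fluorophenyl member and the methoxymethyl member share one reacting core: a silicon atom, Si8, that carries a methyl group and two hydrogens, and a chain of three carbons, C9, C7 and C4. On the left-hand side of each reaction stands an allylsilane, with Si8 bonded to the methylene end C9 and a double bond between C7 and C4. On the right-hand side stands its isomer, with Si8 bonded to C4 and a vinyl group, made up of C7 and C9, on that same carbon. The right-hand side has the new bond Si8-C4, and Si8-C9 is gone. C9-C7 rises to a double bond, and C7-C4 drops to a single bond. The one group that differs is the group on C4: a 4-fluorophenyl ring in the 4-fluorophenyl member, a methoxymethyl group in the methoxymethyl member. On both sides this group sits directly on C4, an atom whose bonds change: on the left-hand side C4 is an alkene carbon, and on the right-hand side it is the carbon that bears Si8.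

Both reaction energies are defined alike: the difference between the reactant and the product, each at its lowest located minimum, with the left-hand side subtracted; the four reaction energies are electronic energies, computed for the gas phase; which member has the lower, that is the more negative, reaction energy is said only for differences above 1.0 kcal/mol; the four numbers rest on the structures optimised at B3LYP-D3(BJ)/def2-SVP. The 4-fluorophenyl member's reaction energy at B3LYP/def2-SVP amounts to 8.7 kcal/mol, the methoxymethyl member's to 2.3 kcal/mol: a difference of 6.4 kcal/mol, and the methoxymethyl member lies lower. At B3LYP-D3(BJ)/def2-SVP the reaction energy of the 4-fluorophenyl member is 6.2 kcal/mol and that of the methoxymethyl member 1.0 kcal/mol: a difference of 5.2 kcal/mol, and the methoxymethyl member lies lower. The difference, the methoxymethyl member's reaction energy less the 4-fluorophenyl member's, is itself a reaction energy: that of a formal exchange, the methoxymethyl member's reaction run forwards and the 4-fluorophenyl member's run backwards. The shifts from B3LYP/def2-SVP to B3LYP-D3(BJ)/def2-SVP are -2.5 kcal/mol (the 4-fluorophenyl member) and -1.3 kcal/mol (the methoxymethyl member): the difference goes from -6.4 kcal/mol to -5.2 kcal/mol, a change of 1.2 kcal/mol. Within the class (245 counted pairs from 186 reactions), one reaction energy shifts by 2.2 kcal/mol and a pair's difference by 0.6 kcal/mol (median sizes); in eight pairs out of ten the difference changes by 1.2 kcal/mol at most; for the 117 pairs that can be ranked at B3LYP/def2-SVP, the ranking at B3LYP-D3(BJ)/def2-SVP is the same in 106, reversed in 1 and too close to call in 10; this pair is part of that count. If the pair is a new one of this class, the difference at B3LYP-D3(BJ)/def2-SVP can be put equal to the one at B3LYP/def2-SVP, a rule that is off by 1.2 kcal/mol or less eight times out of ten; in 106 of the 117 ranked pairs the lower member stays the same; for a single reaction energy the median shift is 2.2 kcal/mol, two times the difference's 0.6 kcal/mol or more; what is measured is the change of level, not the error of either level. Carried over unchanged, this pair's difference would be off by 1.2 kcal/mol, within the 1.2 kcal/mol allowed; and the methoxymethyl member keeps the lower reaction energy from B3LYP/def2-SVP to B3LYP-D3(BJ)/def2-SVP.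

How often such an estimate holds was counted on some computed cases of the class; for further cases it may hold less often.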